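`CS[C:6](=[S:2])[O:8][c:4]1ccccc1>>CS[C:6]([S:2][c:4]1ccccc1)=[O:8]`

`CCOc1cc[c:4]([O:8][C:6](SC)=[S:2])cc1>>CCOc1cc[c:4]([S:2][C:6](SC)=[O:8])cc1`

As drawn, from left to right, either reaction is a 1,3 shift of an aryl group from oxygen to sulfur in O-aryl thiono compounds.

One change separates the two structures: the hydrogen member has an unsubstituted phenyl ring, and the ethoxy member has an ethoxy group on that ring, at the carbon opposite C4. That is the para position, three ring bonds from C4. The changed group therefore sits on no atom that gains or loses a bond, and on no neighbour of one; it is further off, out on the ring.

The rest of the reactant is common to both members. C6 is a thiocarbonyl carbon with three partners: S2 by a double bond, O8 by a single bond, and a methylsulfanyl group. O8 links C6 to the ring at C4.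

Bond changes, for both members: C4-S2 forms and C4-O8 breaks. O8-C6 rises to a double bond and C6-S2 drops to a single bond.

Products: C6 is now a carbonyl carbon, double-bonded to O8 and single-bonded to S2, and it keeps its methylsulfanyl group. S2 bridges C6 and the ring at C4. In the ethoxy member's product, the ethoxy group stays on the ring opposite C4.

Electronic energy and the level B3LYP-D3(BJ)/def2-SVP apply to every barrier here; a barrier means, for both members, the height above the reactant at its lowest located minimum; the energies in both media rest on the geometries optimised in the gas phase; two barriers that lie 1.0 kcal/mol or less apart count as too close to call.

For the hydrogen member the barrier in the gas phase is 40.4 kcal/mol, for the ethoxy member it is 42.4 kcal/mol, a gap of 2.0 kcal/mol with the hydrogen member as the lower.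

The hydrogen member's barrier stands at 41.5 kcal/mol and the ethoxy member's at 43.4 kcal/mol in a conductor-like polarizable continuum model of acetonitrile: the hydrogen member has the lower barrier, by 1.9 kcal/mol.

Set against the gas phase, the conductor-like model of acetonitrile moves the hydrogen member's barrier by +1.1 kcal/mol and the ethoxy member's by +1.0 kcal/mol; the gap between the two, counted as the ethoxy member's barrier less the hydrogen member's, changes from +2.0 kcal/mol to +1.9 kcal/mol, by 0.1 kcal/mol.

With 177 pairs of 162 reactions of this class counted, a gap moves by 0.2 kcal/mol in the median where a barrier moves by 0.3 kcal/mol (sizes alone), and by 0.6 kcal/mol or less in eight pairs of ten; the order that is called in the gas phase, in 48 pairs, stands in the conductor-like model of acetonitrile in 37, is turned round in none and is too close to call in 11; the class's count takes in this pair too.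

When a further pair of the class is taken up, the gap in the conductor-like model of acetonitrile is usually found within 0.6 kcal/mol of the gap in the gas phase; against a gap's 0.2 kcal/mol, a barrier's own median move is 0.3 kcal/mol: more, but not twice as much; none of these numbers says how accurate the continuum model is.

Worked on this pair: a move of 0.1 kcal/mol, within the allowance of 0.6 kcal/mol; and the order stands: the lower barrier is the hydrogen member's in the gas phase and in the conductor-like model of acetonitrile.

How often such an estimate holds was counted on some computed cases of the class; for further cases it may hold less often.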